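What the forecaster could see was limited to the drawn structures, the list of bonds that change, and the level and medium of the question; it had no energy, no geometry and no charge from the calculation. The reaction is `C[C:4](=[CH2:7])[CH:5]=[O:9].C1C[CH:6]=[CH:8]O1>>C[C:4]1=[CH:5][O:9][C@@H:6]2CCO[C@@H:8]2[CH2:7]1`. To name the two molecules, partner A is `[CH2:7]=[C:4](C)[CH:5]=[O:9]`, which bears C4, C5, C7 and O9, and partner B is `[CH:6]1=[CH:8]OCC1`, which bears C6 and C8. In partner A, the methylene carbon C7 is doubly bonded to C4, which carries a methyl group and the aldehyde carbon C5, itself doubly bonded to O9. Partner B is a five-membered ring with one oxygen, and that oxygen is attached to C8, one end of the ring's double bond; C6 is the other end. As drawn, C7-C8 forms and O9-C6 forms. Between them C7-C4 drops to a single bond, C4-C5 rises to a double bond, C5-O9 drops to a single bond and C8-C6 drops to a single bond. The product is the bicycle `C[C:4]1=[CH:5][O:9][C@@H:6]2CCO[C@@H:8]2[CH2:7]1`, in which a new six-membered ring shares the C8-C6 edge with the old five-membered one.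

From this alone, the forecaster reasoned that partner A would act as a four-atom component and partner B as the two-carbon one. It reasoned that the two new bonds would close in a single but uneven event. The carbon-carbon bond was expected to be the more developed one at the saddle point, because the forecaster thought the carbonyl oxygen a poor terminus for early bonding. The forecaster argued that positive character developing on C8 would be supported by the neighbouring ring oxygen (a mistake here, since a leading C7-C8 bond would leave the positive character on C6, which is not attached to that oxygen), while negative character should collect on O9. The forecaster therefore expected C7-C8 to be the shorter contact and O9-C6 to be considerably longer. For the barrier, the forecaster assumed an uncatalysed gas-phase reaction of imperfectly paired polarity, counted from a weakly bound complex. The forecaster judged that the transition state should be early, since one bond would still be long and the reaction would release energy.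

The optimised saddle point is an exo arrangement in which the reacting atoms form a ring of six atoms, and it carries a single imaginary frequency of 552i cm-1. Regarding the course of the path, along the path the bonds change in one stage. The carbon-carbon contact comes first in this discussion: the optimised structure has C7-C8 at 2.06 Å at the transition state. The forecast of 2.05 Å for C7-C8 is 0.01 Å shorter than the calculated value and counts as a hit. The carbon-oxygen contact is found as O9-C6 at 2.13 Å. For this second distance, the forecast of 2.50 Å for O9-C6 is 0.37 Å longer than the calculated value. For reference, the finished bicycle shows C7-C8 at 1.54 Å at the product end of the path and O9-C6 at 1.43 Å.

A word on definitions is needed before the electronic description: charges are IAO charges and bond orders are Wiberg bond orders in the IAO basis, at B3LYP-D3(BJ)/def2-SVP. On the two new bonds, the bond order of C7-C8 at the transition state, 0.45, is larger than that of O9-C6, 0.31. The bonds of the old framework are described by a C7-C4 bond order of 1.39 at the transition state, a C4-C5 bond order of 1.34 and a C5-O9 bond order of 1.51. In partner B the analysis yields a C8-C6 bond order of 1.39. Between the fragments, partner B has given up 0.20 e of charge at the transition state. Expressed as progress, the two forming bonds have made 39% of their change in bond order on average at the transition state. On the position of the saddle point along the path, the blind forecast that the transition state would be early holds: the saddle point is early.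

The energies remain, and their convention must be fixed beforehand: barriers are counted from the complex of the two partners; unless something else is named they are given in electronic energy with zero-point energy, in the gas phase, at ωB97M-V/def2-TZVP//B3LYP-D3(BJ)/def2-SVP. Splitting the saddle point into its fragments shows that the electronic distortion energy of partner A at B3LYP-D3(BJ)/def2-SVP in the gas phase, 21.2 kcal/mol, is larger than that of partner B, 11.1 kcal/mol. Set against these costs is an electronic interaction energy of -11.1 kcal/mol between the two distorted partners at the transition state at B3LYP-D3(BJ)/def2-SVP in the gas phase. Across the whole step the calculation gives a reaction energy of -19.8 kcal/mol in electronic energy with zero-point energy between the minima at the two ends of the path at ωB97M-V/def2-TZVP//B3LYP-D3(BJ)/def2-SVP in the gas phase. The climb itself comes out as a 31.5 kcal/mol barrier in electronic energy with zero-point energy above the complex of the two partners at ωB97M-V/def2-TZVP//B3LYP-D3(BJ)/def2-SVP in the gas phase. As to that height, the blind forecast of 21.0 kcal/mol for the barrier in electronic energy with zero-point energy above the complex of the two partners at ωB97M-V/def2-TZVP//B3LYP-D3(BJ)/def2-SVP in the gas phase lies 10.5 kcal/mol under the calculated value.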